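The groups at the reacting atoms can be read straight off the drawing: `O=c1o[cH:7][cH:9][cH:1][c:2]1F.C[Si](C)(C)[C:8]#[CH:4]>>C[Si](C)(C)[C:8]1=[CH:4][C@H:7]2OC(=O)[C@:2]1(F)[CH:1]=[CH:9]2`. The step drawn here, read from left to right, is a Diels-Alder reaction of a 2-pyrone with an alkyne.

The pyrone `O=c1o[cH:7][cH:9][cH:1][c:2]1F` is a six-membered ring that holds one ring oxygen and a carbonyl group, an ester closed into the ring. Its two reacting carbons are C2 and C7. C2 carries the fluorine and is bonded directly to the carbonyl carbon. C7 carries a hydrogen and is bonded directly to the ring oxygen. C1 and C9 link these two carbons along the ring, and each of them carries a hydrogen. The alkyne `[CH:4]#[C:8][Si](C)(C)C` has C8 and C4 as its two triple-bonded carbons. C8 carries the trimethylsilyl group, and C4 is the terminal carbon with its hydrogen. As drawn, the fluorine-bearing carbon of the pyrone joins the silicon-bearing carbon of the alkyne, and the oxygen-bearing carbon joins the hydrogen-bearing one.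

Two bonds form: C2-C8 and C7-C4. No bond breaks in this step as drawn. C2-C1 drops to a single bond, and so does C9-C7. C1-C9 rises to a double bond. C8-C4 is a triple bond in the alkyne and a double bond in the product.

New in the product `C[Si](C)(C)[C:8]1=[CH:4][C@@H:7]2[CH:9]=[CH:1][C@@:2]1(F)C(=O)O2` is a six-membered carbon ring, with the ester link spanning it from C2 to C7. C2 is now a saturated carbon that holds the fluorine, and C7 a saturated carbon that holds its hydrogen and the oxygen. The new ring double bond carries the trimethylsilyl group on C8 and the hydrogen on C4.

In this class two molecules meet at the saddle point; level, geometries and harmonic frequencies: B3LYP-D3(BJ)/def2-SVP, gas phase; both barriers count from the separated molecules. Vibrations keep half a quantum each even at absolute zero: the zero-point energy; its change on the way to the saddle point goes into the barrier. A correction of +0.9 kcal/mol leads from 12.7 kcal/mol in electronic energy to 13.6 kcal/mol with zero-point energy. Four in five of 157 counted reactions of the class show a correction from +0.5 kcal/mol to +1.0 kcal/mol, median +0.7 kcal/mol. Among these reactions a correction of +0.7 kcal/mol brought the electronic barrier to the one with zero-point energy, within a margin of 0.3 kcal/mol, in at least four cases in five. 12.7 kcal/mol plus 0.7 kcal/mol makes 13.4 kcal/mol; computed: 13.6 kcal/mol; the gap, 0.2 kcal/mol, lies inside the margin.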